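Start at the reactant end of the path, with the step as drawn: `O=C1CC[N+:6](=[CH2:5])[N-:8]1.C[CH:1]=[CH2:3]>>C[C@@H:1]1[CH2:5][N:6]2CCC(=O)[N:8]2[CH2:3]1`. As drawn, from left to right, this step is a 1,3-dipolar cycloaddition of an azomethine imine to an alkene.

A sceptic takes the drawing one connection at a time. The left-hand molecule, `[CH2:5]=[N+:6]1CCC(=O)[N-:8]1`, is a five-membered ring of a carbonyl carbon, two methylene groups and two nitrogen atoms bonded to each other. N6 carries the positive formal charge and a double bond to the methylene carbon C5. N8 carries the negative formal charge and is bonded to the carbonyl carbon. The other molecule, `[CH2:3]=[CH:1]C`, has a double bond between C1, which bears the methyl group, and the terminal carbon C3.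

The drawing demands two new bonds, C5-C1 and N8-C3. C5-N6 drops to a single bond. C1-C3 drops to a single bond. The carbonyl group and the two methylene groups of the ring are drawn alike on both sides of the arrow. The product, `C[C@@H:1]1[CH2:5][N:6]2CCC(=O)[N:8]2[CH2:3]1`, has two five-membered rings that share the nitrogen-nitrogen bond. In it C1 carries the methyl group, a hydrogen, C5 and C3, and neither nitrogen carries a formal charge.

Heights and distances have to come from the calculation. Two conventions need stating. Here, unless something else is named, an energy here is an electronic energy at B3LYP-D3(BJ)/def2-SVP in the gas phase and a barrier is counted from the complex of the two partners. Likewise, charges are IAO charges and bond orders are Wiberg bond orders in the IAO basis.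

Where on the way does the transition state lie? 46% of the stretch of the path in which the bonds change lies before the transition state.

A place on the path is worth little until the atoms are named there. How far apart are C5 and C1 at that place, and N8 and C3? The point at 46% of the stretch of the path in which the bonds change has an electronic energy at B3LYP-D3(BJ)/def2-SVP in the gas phase of 14.5 kcal/mol above the complex of the two partners, with 2.15 Å for C5-C1 (bond order 0.41), 2.25 Å for N8-C3 (0.31).

How far have the bond changes come at this transition state? Judged by how far the bond changes have come at the transition state, 36% on average (under 40% early, over 60% late), the transition state is early; the per cent of the stretch says where it lies on the way, which is another measure.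

How high is the barrier? The climb comes out as a barrier that comes to 14.5 kcal/mol above the complex of the two partners, in electronic energy at B3LYP-D3(BJ)/def2-SVP in the gas phase. Beside it stands a barrier that comes to 17.7 kcal/mol above the complex of the two partners, in electronic energy at ωB97M-V/def2-TZVP//B3LYP-D3(BJ)/def2-SVP in the gas phase.

The path has a single stage.

Back to the atoms, then, for one further check. How short are C5-C1 and N8-C3 once the path has passed the saddle point? The point at 74% of the stretch of the path in which the bonds change has an electronic energy at B3LYP-D3(BJ)/def2-SVP in the gas phase of 0.1 kcal/mol below the complex of the two partners, with 1.73 Å for C5-C1 (bond order 0.84), 1.96 Å for N8-C3 (0.67).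

The point at 74% of that stretch is not the path's end: its energy stands 34.7 kcal/mol above the minimum at the product end of the path. The step as a whole has a reaction energy of -34.8 kcal/mol between the minima at the two ends of the path, in electronic energy at B3LYP-D3(BJ)/def2-SVP in the gas phase. The path computed for this step runs through the endo saddle point, though the exo one is lower in energy.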